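Notes to self on the ketene plus hydrazone ring closure, `C[CH:1]=[C:3]=O.C/[CH:9]=[N:8]\N>>C[C@@H:1]1[C:3](=O)[N:8](N)[C@@H:9]1C`.

Start with what is drawn. In `C[CH:1]=[C:3]=O` the atom C1 carries a methyl group and a hydrogen, and C3 sits between C1 and the oxygen, doubly bonded to each. In `C/[CH:9]=[N:8]\N` the atom C9 carries a methyl group and a hydrogen, and N8 carries an amino group. The product `C[C@@H:1]1[C:3](=O)[N:8](N)[C@@H:9]1C` is a ring of four atoms with the carbonyl group kept on C3 and the amino group kept on N8. C9-C1 forms and N8-C3 forms. C1-C3 drops to a single bond, and C9-N8 drops to a single bond.

Now what one would expect with the structures alone in hand. The forecaster reasoned that the oxygen pulls density away from C3 and that C1 is the negative end of the ketene. It thought that N8 has a lone pair made more nucleophilic by the amino group next to it, while C9 was thought to be the electrophilic end of its double bond. The forecaster expected N8 to attack C3 to start with, and it expected C1 to swing round to C9 only afterwards. The path would then run in two stages past a single saddle point, the nitrogen addition and then the carbon-carbon closure. The forecaster concluded that the transition state should sit midway along the overall coordinate. On the height, the forecaster argued that such additions should be fairly easy and that the amino group should ease the attack.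

On to the calculation. Conventions for everything below: barriers are counted from the complex of the two partners; unless something else is named they are given in electronic energy, in the gas phase, at B3LYP-D3(BJ)/def2-SVP; bond orders are Wiberg bond orders in the IAO basis and charges are IAO charges.

What to look at near the reactant end of the path is how far apart the two pairs of atoms stand. There, 2% into the stretch of the path in which the bonds change, the electronic energy at B3LYP-D3(BJ)/def2-SVP in the gas phase stands at 14.6 kcal/mol above the complex of the two partners; C9-C1 is 2.77 Å long (bond order 0.02), N8-C3 is 2.24 Å long (0.12).

Next question: how high is the top? The path's own maximum is a barrier in electronic energy above the complex of the two partners at B3LYP-D3(BJ)/def2-SVP in the gas phase that comes to 29.8 kcal/mol. A single point on the same geometry yields a barrier in electronic energy above the complex of the two partners at ωB97M-V/def2-TZVP//B3LYP-D3(BJ)/def2-SVP in the gas phase that comes to 32.4 kcal/mol. As for the height, the blind forecast of 18.0 kcal/mol for the barrier in electronic energy above the complex of the two partners at B3LYP-D3(BJ)/def2-SVP in the gas phase was 11.8 kcal/mol too low.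

Where does that top lie along the path? The transition state comes at 30% of the stretch of the path in which the bonds change. At that point N8-C3 is further along than C9-C1 at the transition state. Regarding the position: the blind forecast that the transition state would be central holds: judged by how far the bond changes have come, the transition state is central.

Beyond the top, keep looking at the same two distances and at the energy. On the product side, 75% into the stretch of the path in which the bonds change, the electronic energy at B3LYP-D3(BJ)/def2-SVP in the gas phase stands at 5.9 kcal/mol above the complex of the two partners; C9-C1 is 1.85 Å long (bond order 0.83), N8-C3 is 1.41 Å long (1.03).

Do the two new bonds change one after the other? For the midpoints, N8-C3 is half changed at 28% of the stretch of the path in which the bonds change, and C9-C1 is half changed at 41% of that stretch. The blind forecast that N8-C3 would change before C9-C1 along the path has the numbers leaning in its favour: they put N8-C3 ahead, though not by enough on every measure for a firm call. And on the shape of the path, the forecast that the path would run in two stages does not hold: along the path the bonds change in one stage.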